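The bonds to be made and broken appear in the reaction `CS[C:3](=[S:8])[O:1][C@@H:2](CC#N)[CH3:7]>>CS[C:3]([SH:8])=[O:1].N#CC[CH:2]=[CH2:7]`. H7-S8 forms. H7-C7 and C2-O1 break. As drawn, from left to right, this step is a Chugaev elimination. The reactant `CS[C:3](=[S:8])[O:1][C@H:2]([CH3:7])CC#N` is a xanthate: C3 is bonded to three heteroatoms, namely the sulfur of a methylthio group, the doubly bonded S8, and O1, the oxygen that links C3 to the secondary carbon C2. C2 is a stereocentre as drawn and bears four different substituents: O1, a hydrogen, the methyl carbon C7, and a cyanomethyl group. H7 is one of the three hydrogens on C7. The cyano group lies outside the set of reacting atoms, joined to C2 through a single methylene carbon, and the hydrogens of that methylene carbon take no part in this step as drawn. S8 and H7 belong to one molecule, linked along the chain S8, C3, O1, C2, C7, so no second partner enters the step. At the saddle point, the reacting atoms H7, S8, C3, O1, C2 and C7 form a ring of six atoms. Cleavage of C2-O1 splits the molecule in two. In `CS[C:3](=[O:1])[SH:8]`, O1-C3 rises to a double bond and C3-S8 drops to a single bond; S8 now carries the former H7, and the methylthio group remains on C3. In `[CH2:7]=[CH:2]CC#N`, C7-C2 rises to a double bond, a terminal alkene with C7 as its methylene end, and C2, still bearing the cyanomethyl group, is no longer a stereocentre. Gas phase, electronic energies, barriers from the reactant at its lowest located minimum; the geometries come from B3LYP-D3(BJ)/def2-SVP. The barrier of this step: 41.8 kcal/mol at B3LYP/def2-SVP; 39.7 kcal/mol at B3LYP-D3(BJ)/def2-SVP; the move, -2.1 kcal/mol. Its class, 94 steps computed alike, has a median of -0.5 kcal/mol for that change, with eight of ten from -1.6 kcal/mol to +0.8 kcal/mol: this step lies under the lower end of that span. Between B3LYP/def2-SVP and B3LYP-D3(BJ)/def2-SVP the class's median move is small, -0.5 kcal/mol: on a next step of this class computed alike it is the allowance that counts: 1.3 kcal/mol around the barrier at B3LYP/def2-SVP with the median added, as in eight of ten or more of these steps. For this step the sum did not come within the allowance: 41.3 kcal/mol, 1.6 kcal/mol from its barrier at B3LYP-D3(BJ)/def2-SVP; without the median added the miss is 2.1 kcal/mol; this step is one of the 94 steps counted.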